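`CC[C:7]#[N+:8][N-:9]C.COB(OC)[C:3]#[CH:2]>>CC[c:7]1[n:8][n:9](C)[cH:2][c:3]1B(OC)OC`

`CC[C:7]#[N+:8][N-:9]C.O=[N+]([O-])c1ccc([C:3]#[CH:2])cc1>>CC[c:7]1[n:8][n:9](C)[cH:2][c:3]1-c1ccc([N+](=O)[O-])cc1`

Each of the two reactions drawn here, read from left to right, is a 1,3-dipolar cycloaddition of a nitrile imine to an alkyne.

The single change between the two structures is the group on C3 of the alkyne: a dimethoxyboryl group in the dimethoxyboryl member and a 4-nitrophenyl group in the 4-nitrophenyl member. In the dimethoxyboryl member a boron atom is bonded directly to C3 and carries two methoxy groups; in the 4-nitrophenyl member C3 is bonded to a carbon atom of a benzene ring, with the nitro group at the opposite ring position. The other alkyne carbon, C2, carries a hydrogen atom. The nitrile imine is the same molecule in both reactions: C7 bears an ethyl group and is triple-bonded to N8, which has a formal positive charge, and N8 is bonded to N9, which has a formal negative charge and bears a methyl group. Two bonds form, C7-C3 and N9-C2, and no bond breaks as drawn. The varied group sits directly on C3, an atom that gains a bond, and C2 is its next neighbour along the alkyne. C7-N8 and C3-C2, drawn as triple bonds in the reactants, are ring bonds of the product. Each product is a pyrazole, a five-membered ring of C7, N8, N9, C2 and C3, with the ethyl group on C7, the methyl group on N9, the hydrogen atom on C2 and the varied group on C3.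

Both levels are asked on one set of geometries, optimised at B3LYP-D3(BJ)/def2-SVP; two barriers that lie 1.0 kcal/mol or less apart count as too close to call; the numbers compared are electronic energies in the gas phase; the zero of both barriers is the separated molecules. For the dimethoxyboryl member the barrier at M06-2X/def2-TZVP is 3.8 kcal/mol, for the 4-nitrophenyl member it is 5.7 kcal/mol, a gap of 1.9 kcal/mol with the dimethoxyboryl member as the lower. At ωB97M-V/def2-TZVP, the dimethoxyboryl member has a barrier of 2.7 kcal/mol and the 4-nitrophenyl member one of 4.4 kcal/mol, a gap of 1.7 kcal/mol with the dimethoxyboryl member as the lower. Between M06-2X/def2-TZVP and ωB97M-V/def2-TZVP the two barriers move by -1.1 kcal/mol (the dimethoxyboryl member) and -1.3 kcal/mol (the 4-nitrophenyl member); taken as the 4-nitrophenyl member's barrier less the dimethoxyboryl member's, the gap is +1.9 kcal/mol at M06-2X/def2-TZVP and +1.7 kcal/mol at ωB97M-V/def2-TZVP, a move of 0.2 kcal/mol. Among 97 counted pairs that 120 reactions of the class form, by size, the median move is 1.6 kcal/mol for a barrier and 0.2 kcal/mol for a gap, and eight gaps of ten move by 0.6 kcal/mol or less; counted over the 60 pairs whose gap is called at M06-2X/def2-TZVP: the same order at ωB97M-V/def2-TZVP in 56, the other order in none, too close to call in 4; this pair is one of those counted. When a further pair of the class is taken up, the gap at ωB97M-V/def2-TZVP is estimated as the gap at M06-2X/def2-TZVP, plus or minus 0.6 kcal/mol in eight cases of ten; a barrier by itself moves by 1.6 kcal/mol in the median, at least twice as far as a gap (0.2 kcal/mol); these numbers leave aside how near either level comes to the truth. With 0.2 kcal/mol, the move of this pair's gap lies within the 0.6 kcal/mol that eight of ten keep; the pair's order holds: the dimethoxyboryl member has the lower barrier at M06-2X/def2-TZVP and at ωB97M-V/def2-TZVP.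

How often such an estimate holds was counted on some computed cases of the class; for further cases it may hold less often.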